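Start with what sits at the reacting atoms in `O=[C:3]1[CH2:7][C:6](c2ccccc2)=[C:9](Cl)[CH2:5][O:1]1>>O=[C:3]=[O:1].Cl[C:9]([C:6](c1ccccc1)=[CH2:7])=[CH2:5]`: a phenyl group on C6, a chlorine on C9, a carbonyl oxygen on C3, while C5 and C7 are methylene carbons. The step drawn here, read from left to right, is a retro-hetero-Diels-Alder loss of carbon dioxide from a 3,6-dihydro-2-pyranone to a diene. The reactant `O=[C:3]1[CH2:7][C:6](c2ccccc2)=[C:9](Cl)[CH2:5][O:1]1` has a six-membered ring, running O1, C3, C7, C6, C9, C5 and back to O1. O1 and C3 make up the ester group inside that ring, with C5 attached on its oxygen side and C7 on its carbonyl side. None of C3, C6 or C9 carries a hydrogen. Two ring bonds break: C7-C3 and C5-O1. Each of them has a methylene carbon at one end. O1-C3 rises to a double bond, and the fragment made of C3, O1 and the carbonyl oxygen leaves as carbon dioxide, `O=C=O`. C7-C6 rises to a double bond, C9-C5 rises to a double bond, and C6-C9 drops to a single bond. The remaining four carbons form the open chain C7, C6, C9, C5 of the diene `[CH2:5]=[C:9](Cl)[C:6](=[CH2:7])c1ccccc1`, with C7 and C5 as its methylene ends.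

Nothing was optimised in a solvent model: the gas-phase geometries are kept, and the energy in such a model is computed on them as they are; the level is B3LYP-D3(BJ)/def2-SVP throughout, and the kind of energy is electronic; a barrier is counted from the reactant at its lowest located minimum. This step's barrier stands at 39.0 kcal/mol in the gas phase and at 36.8 kcal/mol in a conductor-like polarizable continuum model of acetonitrile, and the shift is -2.2 kcal/mol. Looking at all 493 counted steps of this class, the shifts centre on a median of -2.4 kcal/mol, with eight of ten inside -4.2 kcal/mol to -0.8 kcal/mol; this step is one of the counted; it lies within that span. For a further step that belongs to this class, take 2.4 kcal/mol off its barrier in the gas phase to estimate the one in the conductor-like model of acetonitrile, the margin being 1.8 kcal/mol, the farthest that the span runs from its median; what the margin covers is the shift's spread among the counted steps, not a model's error; at 1.8 kcal/mol the margin is over half of the median's 2.4 kcal/mol: the rule says which way the barrier shifts rather than how far. Taking this step as the case, 39.0 kcal/mol less 2.4 kcal/mol is 36.6 kcal/mol, and the calculation in the conductor-like model of acetonitrile has 36.8 kcal/mol; the two lie 0.2 kcal/mol apart, inside the margin; the barrier in the gas phase, left as it is, lies 2.2 kcal/mol from the value computed in the conductor-like model of acetonitrile.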